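Look at the two partners as drawn. The diene `[CH2:1]=[CH:8]/[CH:6]=[CH:4]/[N+](=O)[O-]` carries a nitro group on C4, one end of its four-carbon chain, and has a bare methylene end at C1. In `CN1C(=O)[CH:5]=[CH:9]C1=O`, C5 and C9 each sit next to an imide carbonyl inside a five-membered ring. Which bonds must change? C1-C5 forms and C4-C9 forms, and the product is `CN1C(=O)[C@H]2[C@H]([N+](=O)[O-])C=CC[C@H]2C1=O`.

What would you say without a computer? The forecaster reasoned that the nitro group and the two carbonyls leave neither partner able to donate to the other. It expected a weakened orbital interaction at the saddle point to push the barrier up. For the reaction energy, the forecaster thought that trading two pi bonds for two sigma bonds should release a lot of energy. It expected the lost conjugation of the nitro group with the diene to trim that release somewhat.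

Now the convention: unless something else is named, an energy here is an electronic energy at ωB97M-V/def2-TZVP on geometries from B3LYP-D3(BJ)/def2-SVP in the gas phase, and a barrier is counted from the separated molecules. For the exo saddle point, a ring of six reacting atoms, the calculation finds a barrier in electronic energy above the separated molecules at ωB97M-V/def2-TZVP//B3LYP-D3(BJ)/def2-SVP in the gas phase that comes to 17.3 kcal/mol. On the climb, the blind forecast of 20.0 kcal/mol for the barrier in electronic energy above the separated molecules at ωB97M-V/def2-TZVP//B3LYP-D3(BJ)/def2-SVP in the gas phase was 2.7 kcal/mol too high. The product side shows a reaction energy in electronic energy between the separate, relaxed molecules of the two sides at ωB97M-V/def2-TZVP//B3LYP-D3(BJ)/def2-SVP in the gas phase that comes to -51.4 kcal/mol. The blind forecast of -36.0 kcal/mol for the reaction energy in electronic energy between the separate, relaxed molecules of the two sides at ωB97M-V/def2-TZVP//B3LYP-D3(BJ)/def2-SVP in the gas phase was 15.4 kcal/mol too high.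

Is that the only barrier you can quote for this saddle point? Walk through the kinds of energy. With zero-point energy you get a barrier in electronic energy with zero-point energy above the separated molecules at ωB97M-V/def2-TZVP//B3LYP-D3(BJ)/def2-SVP in the gas phase that comes to 18.8 kcal/mol. Next comes a barrier in enthalpy above the separated molecules at ωB97M-V/def2-TZVP//B3LYP-D3(BJ)/def2-SVP in the gas phase that comes to 18.2 kcal/mol. The harmonic free energy yields a barrier in free energy (harmonic, 1 atm) above the separated molecules at ωB97M-V/def2-TZVP//B3LYP-D3(BJ)/def2-SVP in the gas phase that comes to 32.3 kcal/mol. What is the treatment of low modes after Grimme? Each vibration's entropy is placed between that of a harmonic oscillator and that of a free rotor, closer to the rotor the softer the vibration, while zero-point energy and enthalpy stay harmonic. Treated this way, the same saddle point has a barrier in free energy (low modes after Grimme, 1 atm) above the separated molecules at ωB97M-V/def2-TZVP//B3LYP-D3(BJ)/def2-SVP in the gas phase that comes to 33.0 kcal/mol. Change the standard state and you read a barrier in free energy (low modes after Grimme, 1 M) above the separated molecules at ωB97M-V/def2-TZVP//B3LYP-D3(BJ)/def2-SVP in the gas phase that comes to 31.1 kcal/mol.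

From where else can you count? The two partners form a complex, and from it the computed value is a barrier in electronic energy above the complex of the two partners at ωB97M-V/def2-TZVP//B3LYP-D3(BJ)/def2-SVP in the gas phase that comes to 21.1 kcal/mol.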